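`COC(OC)[C@@H:1]1[CH2:8][C@@H:5]2[CH:11]=[CH:4][C@H:3]1[CH:10]=[CH:6]2>>COC(OC)[CH:1]=[CH2:8].[cH:5]1[cH:11][cH:4][cH:3][cH:10][cH:6]1`

`O=C(C(F)(F)F)[C@@H:1]1[CH2:8][C@@H:5]2[CH:11]=[CH:4][C@H:3]1[CH:10]=[CH:6]2>>O=C(C(F)(F)F)[CH:1]=[CH2:8].[cH:5]1[cH:11][cH:4][cH:3][cH:10][cH:6]1`

Each of the two reactions drawn here, read from left to right, is a retro-Diels-Alder loss of an alkene from a bicyclooctadiene to an arene.

In both reactions the same bicyclic carbon skeleton reacts. The bridgehead atoms C3 and C5 are linked by three bridges: C1 and C8 form a saturated two-carbon bridge, C4 and C11 one alkene bridge, and C10 and C6 the other. C8 is a methylene carbon, and C1 is a ring carbon with one hydrogen and one substituent. In each reaction two bonds break, C5-C8 and C3-C1, so the saturated bridge leaves the skeleton. C1-C8 rises to a double bond. C3, C4, C11, C5, C6 and C10 remain as a six-membered ring, and that ring is the benzene product, the same in both reactions. The one group that changes is the substituent on C1, an atom of the breaking bond C3-C1 and of the new double bond. In the dimethoxymethyl member this substituent is a carbon with one hydrogen and two methoxy groups; in the trifluoroacetyl member it is a carbonyl carbon that bears a trifluoromethyl group. C8, the other atom of the new double bond, carries no substituent. Each product alkene has a methylene end at C8 and keeps the group on C1.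

One set of geometries, from B3LYP-D3(BJ)/def2-SVP, serves both kinds of energy, and the harmonic frequencies come from there too; the two barriers have the same kind of zero: the reactant at its lowest located minimum; at 1.0 kcal/mol or less a gap counts as too close to call; the barriers are given at B3LYP-D3(BJ)/def2-SVP, in the gas phase, all of them; 298.15 K and 1 atm, ideal gas, are the conditions of the free energies.

In electronic energy one finds a barrier of 28.5 kcal/mol for the dimethoxymethyl member and of 18.2 kcal/mol for the trifluoroacetyl member: the trifluoroacetyl member has the lower barrier, by 10.3 kcal/mol.

The dimethoxymethyl member comes to a barrier of 25.5 kcal/mol in free energy, the trifluoroacetyl member to one of 16.0 kcal/mol; between the two lies a gap of 9.5 kcal/mol, the trifluoroacetyl member being the lower.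

The change from electronic energy to free energy moves the dimethoxymethyl member's barrier by -3.0 kcal/mol and the trifluoroacetyl member's by -2.2 kcal/mol; the gap between the two, counted as the trifluoroacetyl member's barrier less the dimethoxymethyl member's, changes from -10.3 kcal/mol to -9.5 kcal/mol, by 0.8 kcal/mol.

Over 130 counted pairs, made of 110 reactions of this class, barriers move by 2.9 kcal/mol in the median, gaps by 0.2 kcal/mol, each taken without its sign; in eight of ten pairs the gap moves by 0.6 kcal/mol at most; where the gap is called in electronic energy, in 61 pairs, the order holds in free energy in 60, turns in none and is too close to call in 1; this pair is one of those counted.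

With a further pair of the class in view, take the gap in electronic energy as the estimate of the gap in free energy, usually to within 0.6 kcal/mol; a barrier by itself moves by 2.9 kcal/mol in the median, at least twice as far as a gap (0.2 kcal/mol); what is counted is what the change of the kind of energy does to a pair's gap, not the error of the harmonic treatment.

This pair's own move of the gap, 0.8 kcal/mol, lies beyond the 0.6 kcal/mol that covers eight cases of ten; the trifluoroacetyl member has the lower barrier in electronic energy and in free energy alike: the order holds.

How often such an estimate holds was counted on some computed cases of the class; for further cases it may hold less often.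

On the same geometries the more reliable ωB97M-V/def2-TZVP gives electronic barriers of 35.4 kcal/mol for the dimethoxymethyl member and 26.8 kcal/mol for the trifluoroacetyl member.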